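On seeing the structures, the forecaster thought of a three-atom unit adding across a carbon-carbon double bond to close a five-membered ring. It reasoned that two new sigma bonds would be made while none is given up, so that the step should release much energy. From that the forecaster inferred that the saddle point would come early, with both new bonds still long.

Which of the two contacts would be the shorter one? The forecaster argued that the nitro group should make the carbon next but one to it the electrophilic end of the alkene. It thought that the methoxy group on that same carbon would blunt this only in part. The methylene carbon of the other molecule was expected to be the nucleophilic end. The forecaster concluded that the contact between these two carbons should be clearly the shorter of the pair at the saddle point, and that the other contact would be correspondingly long.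

How high would the climb be? The forecaster pictured the three-atom unit as a reactive, high-lying species that should meet such an alkene with ease. It reasoned that the push and pull of methoxy and nitro groups would steady the alkene and add somewhat to the climb. It also thought that the attraction within the complex of the two molecules should add a further amount, so that the barrier from the complex would still be low.

Now the names and the drawn changes. In the labelled reaction `[CH:8]#[N+:6][CH2-:5].CO/[CH:7]=[CH:9]/[N+](=O)[O-]>>CO[C@H:7]1[CH2:5][N:6]=[CH:8][C@@H:9]1[N+](=O)[O-]`, partner A is `[CH:8]#[N+:6][CH2-:5]`, which bears C5, N6 and C8, and partner B is `CO/[CH:7]=[CH:9]/[N+](=O)[O-]`, which bears C7 and C9. C5-C7 forms and C8-C9 forms, and the product `CO[C@H:7]1[CH2:5][N:6]=[CH:8][C@@H:9]1[N+](=O)[O-]` carries the methoxy group on C7 and the nitro group on C9.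

What does the geometry at the saddle point look like? The optimised structure has C5-C7 measuring 2.25 Å at the transition state. For this contact, the forecast of 2.25 Å for C5-C7 is exactly the calculated value and counts as a hit. The other pair of carbons appears as C8-C9 measuring 2.45 Å. The forecast of 2.75 Å for C8-C9 is 0.30 Å longer than the calculated value. For reference, the ring once closed shows C5-C7 measuring 1.55 Å at the product end of the path and C8-C9 measuring 1.52 Å.

How far have the bonds come in terms of electrons? A convention is needed: by bond order is meant the Wiberg bond order in the IAO basis, by charge the IAO charge, at B3LYP-D3(BJ)/def2-SVP. In the calculation, C5-C7 stands at 33% of its change in bond order at the transition state, and C8-C9 stands at 22% of its change in bond order. Over the pair, on average the two forming bonds stand at 27% of their change in bond order. On the position of the saddle point along the path, the blind forecast that the transition state would be early holds: the transition state is early.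

Does charge move between the molecules? The computed populations say that partner A has given up 0.17 e of charge at the transition state. The orbital energies can be set beside this: the gap from the HOMO of partner A to the LUMO of partner B at B3LYP-D3(BJ)/def2-SVP, 3.6 eV, is smaller than the gap from the HOMO of partner B to the LUMO of partner A at B3LYP-D3(BJ)/def2-SVP, 7.1 eV.

What remains is the height of the climb, and its convention comes before it: barriers are counted from the complex of the two partners; unless something else is named they are given in electronic energy, in the gas phase, at ωB97M-V/def2-TZVP//B3LYP-D3(BJ)/def2-SVP. The end of the path lies at a reaction energy in electronic energy between the minima at the two ends of the path at ωB97M-V/def2-TZVP//B3LYP-D3(BJ)/def2-SVP in the gas phase that comes to -63.0 kcal/mol. The climb itself comes out as a barrier in electronic energy above the complex of the two partners at ωB97M-V/def2-TZVP//B3LYP-D3(BJ)/def2-SVP in the gas phase that comes to 13.0 kcal/mol. Set against this number, the blind forecast of 9.0 kcal/mol for the barrier in electronic energy above the complex of the two partners at ωB97M-V/def2-TZVP//B3LYP-D3(BJ)/def2-SVP in the gas phase lies 4.0 kcal/mol under the calculated value.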